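What stands at the reactant end of the path, before any bond has started to change? Two separate molecules, and the whole step as drawn is `C/[N:9]=[N+:7](\C)[N-:3]C(=O)C(F)(F)F.C1CC1[C:8]#[CH:2]>>C[N:9]1[N:7](C)[N:3](C(=O)C(F)(F)F)[C:8](C2CC2)=[CH:2]1`.

As drawn, from left to right, this step is a 1,3-dipolar cycloaddition of an azimine to an alkyne.

Which molecule brings the three nitrogen atoms? The azimine `C/[N:9]=[N+:7](\C)[N-:3]C(=O)C(F)(F)F` does. Its chain runs N9, N7, N3. N9-N7 is drawn as a double bond, and N7-N3 is drawn as a single bond. N7 carries the formal positive charge and N3 the formal negative charge.

What sits on those three atoms? N9 bears a methyl group, and N7 bears another methyl group. N3 bears a trifluoroacetyl group. The carbonyl carbon of that group stands right next to N3, and it carries the carbonyl oxygen and a trifluoromethyl group.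

Which molecule meets the chain? The alkyne `C1CC1[C:8]#[CH:2]` does. C8 and C2 are the two carbons of its triple bond. C8 bears a cyclopropyl group, a ring of three carbons joined to C8 through one of its ring carbons. C2 is the terminal carbon and bears a hydrogen.

Which atoms are joined in the step? The two ends of the nitrogen chain go to the two alkyne carbons. N9, with its methyl group, goes to C2, the carbon with the hydrogen. N3, with its trifluoroacetyl group, goes to C8, the carbon with the cyclopropyl group. N9-C2 forms and N3-C8 forms, so two new bonds join the molecules. No bond breaks in the drawing.

What becomes of the bonds already there? N9-N7 drops to a single bond. C2-C8 drops to a double bond. N7-N3 is drawn as a single bond on both sides of the arrow.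

What does the product end hold? It holds one molecule, `C[N:9]1[N:7](C)[N:3](C(=O)C(F)(F)F)[C:8](C2CC2)=[CH:2]1`, with a ring of five atoms: N9, N7, N3, C8, C2, and back to N9. Each ring nitrogen keeps its group, a methyl group on N9 and on N7 and the trifluoroacetyl group on N3. The cyclopropyl group stays on C8, right beside N3, and the hydrogen stays on C2, right beside N9. The product is drawn with no formal charges.

Where between these two ends does the saddle point lie?

A bond's progress is the share made of its change in Wiberg bond order from end to end of the path; the energies, electronic, in the gas phase, at B3LYP-D3(BJ)/def2-SVP, count from the complex of the two partners. 16.1 kcal/mol is the barrier, -48.2 kcal/mol the reaction energy. The saddle point has N9-C2 at 2.04 Å (bond order 0.39) and N3-C8 at 2.31 Å (bond order 0.24).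

The 158 steps of its class, computed alike, have a median of 30% for how far the two forming bonds have come at the saddle point, and eight of ten lie between 28% and 32%; here it is 30% on the mean: this step lies inside that span. Halved at the median of their reaction energies, -51.5 kcal/mol, these steps show a median of 29% at the saddle points of the more downhill half and of 30% in the other half: within a point of each other: in this class the two halves do not part; this step is of the less downhill half. Three classes computed alike, in the order of their median reaction energies, each with that median and with the median of how far the bonds have come at its saddle points: this step's class, 158 steps: -51.5 kcal/mol, 30%; a 1,3-dipolar cycloaddition of a nitrone to an alkene, 415 steps: -20.9 kcal/mol, 39%; a cheletropic loss of sulfur dioxide from a 3-sulfolene to a diene, 408 steps: +1.1 kcal/mol, 54%. In this step's class the bonds have come within 2 points of the class's median in eight of ten or more of the steps: so much to allow for on a next step of the class. At the more reliable ωB97M-V/def2-TZVP the median reaction energy for the cheletropic loss of sulfur dioxide from a 3-sulfolene to a diene would be about +14 kcal/mol in place of +1.1 kcal/mol.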